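`C[C:8]#[N+:1][O-:9].COC(=O)[C:6](OC(C)=O)=[CH2:3]`

The ring in which the bonds change has five atoms at the transition state, C8, N1, O9, C3 and C6, and they are labelled in the reaction `C[C:8]#[N+:1][O-:9].COC(=O)[C:6](OC(C)=O)=[CH2:3]>>COC(=O)[C@@:6]1(OC(C)=O)[C:8](C)=[N:1][O:9][CH2:3]1`. Three of them belong to the nitrile oxide, where C8 carries a methyl group and is triply bonded to N1, and N1 is bonded to O9. As drawn, N1 bears a formal plus charge and O9 a formal minus charge, and the chain C8, N1, O9 has two ends, C8 and O9. The other two atoms belong to the alkene, whose double bond joins C6 to C3. C3 is the methylene end, and C6 carries both the methyl ester group and the acetoxy group. The two sides of the arrow show how the ends pair up. C8 binds C6, the carbon with the two groups, and O9 binds C3, the methylene end. C8-C6 and O9-C3 are the two new bonds, and both form in the same step. In that step C8-N1 drops to a double bond and C6-C3 drops to a single bond. The product is a five-membered ring, read round as C6, C8, N1, O9, C3 and back to C6. C8 keeps its methyl group and now has a double bond to N1 inside the ring. C6 now has four different neighbours, namely C8, C3, the ester carbon and the acetoxy oxygen, and the product is drawn with one defined configuration at that centre. No atom of the product bears a formal charge as drawn. Both groups on C6 stay whole, none of their atoms is labelled, and every atom of the two reactants ends up in the one product.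

Energies are electronic, at B3LYP-D3(BJ)/def2-SVP; the barrier is counted from the complex of the two partners; each number in a solvent rests on single points at the gas-phase geometries and is set against the gas phase; 0.5 kcal/mol or less counts as about the same. For the closure of this ring, the calculation gives a barrier of 16.4 kcal/mol in the gas phase. The conductor-like model raises the barrier by 0.8 kcal/mol in acetonitrile and raises it by 0.4 kcal/mol in toluene: the second counts as about the same as in the gas phase. SMD raises the barrier by 0.7 kcal/mol in acetonitrile and raises it by 0.6 kcal/mol in toluene. Which of the two continuum models is used, the conductor-like one or SMD, moves the barrier by no more than 0.5 kcal/mol for either solvent. The charges are IAO charges. The labelled atoms are C8, N1 and O9 of the nitrile oxide and C6 and C3 of the alkene, and at them C8-C6 and O9-C3 form, C8-N1 drops to a double bond and C6-C3 drops to a single bond. Signs aside, the labelled atoms bear 0.21 e less charge at the transition state than at the reactant end of the path. Of every 100 steps computed alike whose labelled atoms bear over 0.10 e less charge, signs aside, at the transition state, acetonitrile in the conductor-like model lowers the barrier in 31, leaves it about the same in 36 and raises it in 33: this step is one of the 33 with the higher barrier; in SMD acetonitrile raises this step's barrier.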